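Look first at the atoms that react in `C/[CH:2]=[CH:6]/[CH:1]=[CH2:9].CCC/[CH:4]=[N:3]/C>>CCC[C@H:4]1[CH2:9][CH:1]=[CH:6][C@H:2](C)[N:3]1C`: C2 carries a methyl group, C9 is a bare methylene end, C4 carries a propyl group and N3 a methyl group. Two bonds form, C9-C4 and C2-N3, so a ring of six atoms closes. The double bonds C9-C1, C6-C2 and C4-N3 each drop to a single bond, and C1-C6 rises to a double bond.

The step drawn here, read from left to right, is a hetero-Diels-Alder reaction of a diene with a heterodienophile.

How hard should this step be? The forecaster reasoned that a plain alkyl imine should be a poor dienophile. It thought the carbon-nitrogen double bond too weakly polarized to offer a low-lying empty orbital. The forecaster judged the diene only weakly donating through its single methyl group. It concluded that both features should push the barrier up.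

How much energy should the ring release? The forecaster reasoned that two pi bonds were being traded for two sigma bonds. It argued that the carbon-nitrogen pi bond was weaker than a carbon-carbon one. It also argued that the new carbon-nitrogen sigma bond was weaker than a carbon-carbon one. The forecaster expected a release a little smaller than in an all-carbon cycloaddition.

How high is the barrier? Unless something else is named, an energy here is an electronic energy at ωB97M-V/def2-TZVP on geometries from B3LYP-D3(BJ)/def2-SVP in the gas phase and a barrier is counted from the separated molecules. The calculation places the saddle point at a barrier of 23.2 kcal/mol above the separated molecules, in electronic energy at ωB97M-V/def2-TZVP//B3LYP-D3(BJ)/def2-SVP in the gas phase. The blind forecast of 31.0 kcal/mol for the barrier in electronic energy above the separated molecules at ωB97M-V/def2-TZVP//B3LYP-D3(BJ)/def2-SVP in the gas phase came out 7.8 kcal/mol too high.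

What happens to that figure in other kinds of energy? Zero-point energy is the vibrational energy that a molecule keeps even in its lowest vibrational state. With that term included, the climb comes to a barrier of 25.4 kcal/mol above the separated molecules, in electronic energy with zero-point energy at ωB97M-V/def2-TZVP//B3LYP-D3(BJ)/def2-SVP in the gas phase. Enthalpy brings a barrier of 24.4 kcal/mol above the separated molecules, in enthalpy at ωB97M-V/def2-TZVP//B3LYP-D3(BJ)/def2-SVP in the gas phase. The harmonic free energy stands at a barrier of 38.9 kcal/mol above the separated molecules, in free energy (harmonic, 1 atm) at ωB97M-V/def2-TZVP//B3LYP-D3(BJ)/def2-SVP in the gas phase. Treating the low modes after Grimme yields a barrier of 39.4 kcal/mol above the separated molecules, in free energy (low modes after Grimme, 1 atm) at ωB97M-V/def2-TZVP//B3LYP-D3(BJ)/def2-SVP in the gas phase. A change of standard state gives a barrier of 37.0 kcal/mol above the separated molecules, in free energy (harmonic, 1 M) at ωB97M-V/def2-TZVP//B3LYP-D3(BJ)/def2-SVP in the gas phase. The low-mode treatment under that standard state has a barrier of 37.5 kcal/mol above the separated molecules, in free energy (low modes after Grimme, 1 M) at ωB97M-V/def2-TZVP//B3LYP-D3(BJ)/def2-SVP in the gas phase.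

Where does the count start? The two partners can also start from the complex that they form. That zero brings a barrier of 24.2 kcal/mol above the complex of the two partners, in electronic energy at ωB97M-V/def2-TZVP//B3LYP-D3(BJ)/def2-SVP in the gas phase. In free energy with the low modes after Grimme, the same zero has a barrier of 28.5 kcal/mol above the complex of the two partners, in free energy (low modes after Grimme, 1 atm) at ωB97M-V/def2-TZVP//B3LYP-D3(BJ)/def2-SVP in the gas phase.

Where does the step lead? The path ends with a reaction energy of -27.8 kcal/mol between the minima at the two ends of the path, in electronic energy at ωB97M-V/def2-TZVP//B3LYP-D3(BJ)/def2-SVP in the gas phase. The geometry method has a reaction energy of -26.0 kcal/mol between the minima at the two ends of the path, in electronic energy at B3LYP-D3(BJ)/def2-SVP in the gas phase. The two sides show a reaction energy of -31.6 kcal/mol between the separate, relaxed molecules of the two sides, in electronic energy at ωB97M-V/def2-TZVP//B3LYP-D3(BJ)/def2-SVP in the gas phase. The blind forecast of -31.0 kcal/mol for the reaction energy in electronic energy between the separate, relaxed molecules of the two sides at ωB97M-V/def2-TZVP//B3LYP-D3(BJ)/def2-SVP in the gas phase came out 0.6 kcal/mol too high, which counts as a hit.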